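`CO/[C:3](=[CH:10]/[N-:2][N+:8]#[C:7]C)[CH3:4]`

Notes to self on one hydrogen shift and on how its barrier differs from level to level. Start with the atoms. C3 carries a methoxy group and the methyl carbon C4, and it is double-bonded to C10. C10 is bonded to N2, which bears the formal negative charge. N2 is bonded to N8, which bears the formal positive charge and is triple-bonded to C7, and C7 carries a second methyl group. The reaction as drawn, with these labels: `CO/[C:3](=[CH:10]/[N-:2][N+:8]#[C:7]C)[CH3:4]>>CO[C:3](/[CH:10]=[N:2]\[N:8]=[CH:7]\C)=[CH2:4]`.

On the left H4 sits on C4; on the right it sits on C7. So the H4-C7 bond forms and the H4-C4 bond breaks. Counting along the chain from C4 through C3, C10, N2 and N8 to C7 gives six atoms. C4-C3 rises to a double bond and C10-N2 rises to a double bond, while C3-C10 drops to a single bond. N8-C7 is drawn triple on the left and double on the right, and the right-hand structure carries no formal charges. The step drawn here, read from left to right, is a [1,6] shift of hydrogen from a methyl group, cis to the dipole on the far carbon of the vinyl group, to the nitrile carbon of an N-vinyl nitrile imine, giving an azine. This shift is one of two rival steps of this nitrile imine, and this calculation does not show it to beat the other, ring closure to a 4H-pyrazole.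

The saddle point and the minima on both sides were optimised at B3LYP-D3(BJ)/def2-SVP, and every other level here is a single point on those geometries. How high is the barrier for carrying H4 across to C7? What is the energy difference between the two ends? And how far do these numbers differ from one level to the next?

Here the level is B3LYP-D3(BJ)/def2-SVP in the gas phase, energies are told in electronic energy and a barrier is measured from the minimum at the reactant end of the path, save where something else is named. The calculation puts the step at a barrier of 20.2 kcal/mol at B3LYP-D3(BJ)/def2-SVP in the gas phase, in electronic energy, above the minimum at the reactant end of the path. Between the two ends stands a -19.2 kcal/mol reaction energy at B3LYP-D3(BJ)/def2-SVP in the gas phase, in electronic energy, between the minima at the two ends of the path.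

Now the other functionals, one at a time, starting with the level that keeps the basis set of the geometry's own level. That single point comes to a barrier of 21.2 kcal/mol at ωB97X-D/def2-SVP//B3LYP-D3(BJ)/def2-SVP in the gas phase, in electronic energy, above the minimum at the reactant end of the path. For the two ends it has a -21.7 kcal/mol reaction energy at ωB97X-D/def2-SVP//B3LYP-D3(BJ)/def2-SVP in the gas phase, in electronic energy, between the minima at the two ends of the path. Going from B3LYP-D3(BJ)/def2-SVP to ωB97X-D/def2-SVP//B3LYP-D3(BJ)/def2-SVP, in electronic energy in the gas phase, moves the barrier, counted from the minimum at the reactant end of the path, by 1.0 kcal/mol: the two values count as about the same.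

The remaining single point changes the basis set as well as the functional, and its answer for the saddle point is a barrier of 21.8 kcal/mol at ωB97M-V/def2-TZVP//B3LYP-D3(BJ)/def2-SVP in the gas phase, in electronic energy, above the minimum at the reactant end of the path. For the two ends it has a -26.6 kcal/mol reaction energy at ωB97M-V/def2-TZVP//B3LYP-D3(BJ)/def2-SVP in the gas phase, in electronic energy, between the minima at the two ends of the path. Going from B3LYP-D3(BJ)/def2-SVP to ωB97M-V/def2-TZVP//B3LYP-D3(BJ)/def2-SVP, in electronic energy in the gas phase, raises the barrier, counted from the minimum at the reactant end of the path, by 1.6 kcal/mol.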